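`CCOC(=O)[C:4]1=[CH:2][C@@H:7](C)[C:6](=[O:8])[CH2:9]1`

C7-C6 and C9-C6 are the two bonds that have to break in `CCOC(=O)[C:4]1=[CH:2][C@@H:7](C)[C:6](=[O:8])[CH2:9]1>>CCOC(=O)[C:4](/[CH:2]=[CH:7]\C)=[CH2:9].[C-:6]#[O+:8]`. As drawn, from left to right, this step is a cheletropic loss of carbon monoxide from a cyclic ketone to a diene. The reactant is a five-membered ring of C4, C2, C7, C6 and C9, with a carbon-carbon double bond between C4 and C2 and a ketone at C6, whose oxygen is O8. C6 is joined in the ring to C7 and to C9 and carries nothing beyond O8. C7 is a stereocentre bearing a methyl group and one hydrogen; C9 is a methylene carbon between C6 and C4; C2 bears one hydrogen; C4 bears the ethyl ester group. Two molecules stand on the product side. One is carbon monoxide, made of C6 and O8 alone, drawn with a triple bond, a formal negative charge on C6 and a formal positive charge on O8. The other is an open-chain ethyl ester of a diene, in which C9 is a terminal methylene carbon. C7-C2 rises to a double bond, C4-C9 rises to a double bond, and C2-C4 drops to a single bond. The double bond between C7 and C2 is drawn with C4 and the methyl group cis, and C7 is no longer a stereocentre. No new bond joins atoms that were apart in the ring. The two levels differ in how the energy is computed, not in the structures: the geometries are those of B3LYP-D3(BJ)/def2-SVP; the energies are electronic, in the gas phase; each reaction energy is taken between the separate, relaxed molecules of the two sides. This step's reaction energy reads 32.2 kcal/mol at B3LYP-D3(BJ)/def2-SVP and 26.1 kcal/mol at B3LYP-D3(BJ)/def2-TZVP: a shift of -6.1 kcal/mol. In this class, with 454 steps counted, the shift has a median of -6.3 kcal/mol, eight of ten from -6.9 kcal/mol to -5.6 kcal/mol; this step is among those counted and lies inside that span. For a further step of this class, the estimate of the reaction energy at B3LYP-D3(BJ)/def2-TZVP is the value at B3LYP-D3(BJ)/def2-SVP less 6.3 kcal/mol, give or take 0.7 kcal/mol, as far as that span reaches from the median; the margin is on the shift between the two levels alone, not on how accurate either level is. For this step the rule yields 32.2 kcal/mol less 6.3 kcal/mol, that is 25.9 kcal/mol; at B3LYP-D3(BJ)/def2-TZVP the calculation gives 26.1 kcal/mol; the two values lie 0.2 kcal/mol apart, inside the margin.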